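Let us put `N[C:6](=[O:4])/[C:3](O)=[N:9]\O` on the board and start where the forecaster started. The forecaster pictured the lone pair on the oxime nitrogen reaching for the amide oxygen, which it thought would demand a severe twist. The drawn product is `N[c:6]1[o:4][n:9](O)[c:3]1O`, a ring of four atoms: C6, O4, N9 and C3. Reading the two drawings side by side, N9-O4 forms, and none of the drawn bonds is cut. C3-N9 drops to a single bond, C6-O4 drops to a single bond, and C3-C6 rises to a double bond.

What would that cost? The forecaster reasoned that the amino group on C6 would push electron density toward the carbonyl and should make O4 a poorer partner for the incoming nitrogen. It thought that the hydroxyl groups would be spectators whose lone pairs should get in the way of the new bond. The forecaster argued that N9 would have to pyramidalize or invert before its lone pair could be aimed at O4, and that this should add to the price. The forecaster judged that the product should lie well above the reactant, because a weak nitrogen-oxygen bond in a small ring would replace two strong double bonds. From there it concluded that the barrier should be very high. It also inferred that the saddle point should look like the product, with the ring largely made and the new contact already contracted.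

Now we turn to the calculation, geometry before energy. On the overall course, the path has a single stage. At the top of that path, where the reacting atoms form a ring of four atoms, the optimised structure has N9-O4 measuring 1.93 Å at the transition state. On that distance: the forecast of 1.85 Å for N9-O4 was 0.08 Å too short, which counts as a hit. For reference, the same contact ends as N9-O4 measuring 1.54 Å at the product end of the path.

How far has the bonding come at that point? A word on definitions: bond orders are Wiberg bond orders in the IAO basis and charges are IAO charges, at B3LYP-D3(BJ)/def2-SVP. The new contact appears as N9-O4 with a bond order of 0.51 at the transition state, and N9-O4 stands at 58% of its change in bond order. Around the ring we find C3-N9 with a bond order of 1.01 and C6-O4 with a bond order of 1.24. The carbon-carbon link shows up as C3-C6 with a bond order of 1.35. As for where the saddle point lies along the path, the blind forecast that the transition state would be late does not hold: this is a central transition state.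

The charges on the two atoms that join are worth a look as well. The nitrogen starts with a charge of -0.16 e on N9 at the reactant end of the path and carries a charge of 0.06 e on N9 at the transition state. The oxygen starts with a charge of -0.45 e on O4 at the reactant end of the path and carries a charge of -0.43 e on O4 at the transition state.

That leaves the energies, and we need a convention for them: energies are given in electronic energy at ωB97M-V/def2-TZVP//B3LYP-D3(BJ)/def2-SVP in the gas phase, unless something else is named, and a barrier is counted from the minimum at the reactant end of the path. From one end of the path to the other, the computed result is a reaction energy of 76.6 kcal/mol in electronic energy between the minima at the two ends of the path at ωB97M-V/def2-TZVP//B3LYP-D3(BJ)/def2-SVP in the gas phase. For the height of the saddle point we have two other functionals to write down. One of them yields a 91.6 kcal/mol barrier in electronic energy above the minimum at the reactant end of the path at B3LYP-D3(BJ)/def2-SVP in the gas phase. Another yields a 95.8 kcal/mol barrier in electronic energy above the minimum at the reactant end of the path at M06-2X/def2-TZVP//B3LYP-D3(BJ)/def2-SVP in the gas phase. In our reference treatment the climb comes out as a 91.4 kcal/mol barrier in electronic energy above the minimum at the reactant end of the path at ωB97M-V/def2-TZVP//B3LYP-D3(BJ)/def2-SVP in the gas phase. The blind forecast of 60.0 kcal/mol for the barrier in electronic energy above the minimum at the reactant end of the path at ωB97M-V/def2-TZVP//B3LYP-D3(BJ)/def2-SVP in the gas phase was 31.4 kcal/mol too low.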